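A: The forecaster could see the structures, the bonds that change, the level and the medium, and it could see no number from the calculation.

B: What is drawn?

A: The step as drawn runs `COC(=O)[C:9]1=[CH:8][C@@H:5]2[C@@](C)(F)C[C@H:2]1[O:1][C:6]2=O>>COC(=O)[C:9]1=[CH:2]C[C@](C)(F)[CH:5]=[CH:8]1.O=[C:6]=[O:1]`.

B: How do you name it?

A: The step drawn here, read from left to right, is a retro-Diels-Alder loss of carbon dioxide from the bicyclic adduct of a 2-pyrone and an alkene.

B: Walk me through the atoms.

A: C2 bears O1 and is joined to C9, which carries the ester group. C5 bears C6, the carbonyl carbon. C5-C6 and C2-O1 break. C5-C8, C9-C2 and O1-C6 each rise to a double bond, and C8-C9 drops to a single bond.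

B: What did the forecaster make of the two breaking bonds?

A: The forecaster reasoned that the ester on C9 should stabilise allylic character developing at C2 as C2-O1 stretched, which is probably mistaken, since the ester is an acceptor and sits on the middle carbon of that allyl unit. It argued that the carbon-oxygen bond should be the weaker partner. It still expected C5-C6 to be a little the longer of the two at the saddle point.

B: And the look of the transition state?

A: The forecaster reasoned that the release of a small stable gas should make the step strongly downhill. It concluded that the transition state should be reached before the bonds were fully broken. It pictured that transition state as central.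

B: The height of the barrier?

A: The forecaster thought that this loss of carbon dioxide would need considerable heating. It expected a barrier in keeping with that heating.

B: Now the calculation. What do the two bonds look like in the reactant?

A: The optimised reactant has C5-C6 measuring 1.54 Å at the reactant end of the path, with C2-O1 measuring 1.45 Å beside it.

B: And at the saddle point?

A: The optimised geometry there has C5-C6 measuring 1.85 Å at the transition state. The forecast of 2.20 Å for C5-C6 came out 0.35 Å too long. For the carbon-oxygen bond, the computed structure has C2-O1 measuring 2.10 Å. The forecast of 2.05 Å for C2-O1 came out 0.05 Å too short, which counts as a hit.

B: What about the bonding at that point?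

A: The bond orders are of Wiberg's kind, in the IAO basis and the charges are IAO charges, at B3LYP-D3(BJ)/def2-SVP. Around the ring the structure has a C5-C8 bond order of 1.31 at the transition state, a C9-C2 bond order of 1.36 and a C8-C9 bond order of 1.38. Inside the leaving unit it has an O1-C6 bond order of 1.51.

B: Do the charges on that unit add anything?

A: Oxygen O1 has a charge of -0.34 e on O1 at the reactant end of the path beside a charge of -0.42 e on O1 at the transition state. Carbon C6 has a charge of 0.52 e on C6 at the reactant end of the path beside a charge of 0.55 e on C6 at the transition state.

B: Is there more than one stage?

A: Along the path the bonds change in one stage.

B: Then compare the two breaking bonds.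

A: The bond order of C5-C6 at the transition state, 0.53, is larger than that of C2-O1, 0.31. Measured against each bond's own change, C5-C6 stands at 43% of its change in bond order at the transition state, and C2-O1 stands at 66% of its change in bond order.

B: And the pair as a whole?

A: The two breaking bonds have made 55% of their change in bond order on average. The blind forecast that the transition state would be central holds: the saddle point is central.

B: That leaves the energies.

A: Unless something else is named, an energy here is a free energy (low modes after Grimme, 1 atm) at ωB97M-V/def2-TZVP on geometries from B3LYP-D3(BJ)/def2-SVP in the gas phase, and a barrier is counted from the minimum at the reactant end of the path. The overall step comes with a -12.1 kcal/mol reaction energy in free energy (low modes after Grimme, 1 atm) between the minima at the two ends of the path at ωB97M-V/def2-TZVP//B3LYP-D3(BJ)/def2-SVP in the gas phase.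

B: And the climb?

A: The climb comes out as a barrier of 34.4 kcal/mol in free energy (low modes after Grimme, 1 atm) above the minimum at the reactant end of the path at ωB97M-V/def2-TZVP//B3LYP-D3(BJ)/def2-SVP in the gas phase. The blind forecast of 31.0 kcal/mol for the barrier in free energy (low modes after Grimme, 1 atm) above the minimum at the reactant end of the path at ωB97M-V/def2-TZVP//B3LYP-D3(BJ)/def2-SVP in the gas phase came out 3.4 kcal/mol too low.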